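The five-membered ring `Cl[C:4]1=[CH:5][CH:1]=[CH:9]C1` carries a chlorine on C4, one end of its two conjugated double bonds. The other end, C9, carries hydrogen, and a methylene group links the two ends. The alkyne `C[C:6]#[C:7]C#N` has a methyl group on C6 and a cyano group on C7. The drawn reaction joins them: `Cl[C:4]1=[CH:5][CH:1]=[CH:9]C1.C[C:6]#[C:7]C#N>>C[C:6]1=[C:7](C#N)[C@@H:9]2C[C@@:4]1(Cl)[CH:5]=[CH:1]2`

C4-C6 and C9-C7 are new bonds. C5-C1 rises to a double bond, C4-C5 and C1-C9 each drop to a single bond, and the C6-C7 triple bond drops to a double bond. As drawn, from left to right, this step is a Diels-Alder reaction with an alkyne as the dienophile.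

How high should the barrier be, and where should the step end? The forecaster reasoned that the cyano group on C7 would lower the empty orbital of the alkyne and make it reactive toward the diene. It expected the methyl group on C6 to work the other way, as a mild donor. The forecaster judged the pairing of C4 with C6 and of C9 with C7 to be the less favoured one electronically, and it expected a barrier somewhat above that of an ideally matched pair. The forecaster reasoned that two sigma bonds replacing two pi bonds should carry the step downhill. It expected the bicyclic frame and the chlorine at the bridgehead to temper that gain.

How high is the saddle point? The setting, unless another is named: electronic energy, ωB97M-V/def2-TZVP//B3LYP-D3(BJ)/def2-SVP, the gas phase, with a barrier measured from the separated molecules. The saddle point has a barrier of 18.4 kcal/mol at ωB97M-V/def2-TZVP//B3LYP-D3(BJ)/def2-SVP in the gas phase, in electronic energy, above the separated molecules. The blind forecast of 21.0 kcal/mol for the barrier in electronic energy above the separated molecules at ωB97M-V/def2-TZVP//B3LYP-D3(BJ)/def2-SVP in the gas phase proved 2.6 kcal/mol too high.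

Which barrier belongs to which kind of energy? Zero-point energy comes in first, with a barrier of 19.8 kcal/mol at ωB97M-V/def2-TZVP//B3LYP-D3(BJ)/def2-SVP in the gas phase, in electronic energy with zero-point energy, above the separated molecules. Enthalpy comes next, with a barrier of 19.1 kcal/mol at ωB97M-V/def2-TZVP//B3LYP-D3(BJ)/def2-SVP in the gas phase, in enthalpy, above the separated molecules. Free energy then brings a barrier of 31.8 kcal/mol at ωB97M-V/def2-TZVP//B3LYP-D3(BJ)/def2-SVP in the gas phase, in free energy (harmonic, 1 atm), above the separated molecules. Treating the low modes after Grimme brings a barrier of 32.1 kcal/mol at ωB97M-V/def2-TZVP//B3LYP-D3(BJ)/def2-SVP in the gas phase, in free energy (low modes after Grimme, 1 atm), above the separated molecules.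

The standard state of a free energy is the reference pressure or concentration assigned to each molecule, a fixed molarity for dissolved species. The molar standard state brings a barrier of 29.9 kcal/mol at ωB97M-V/def2-TZVP//B3LYP-D3(BJ)/def2-SVP in the gas phase, in free energy (harmonic, 1 M), above the separated molecules. With the low modes after Grimme, the same state brings a barrier of 30.2 kcal/mol at ωB97M-V/def2-TZVP//B3LYP-D3(BJ)/def2-SVP in the gas phase, in free energy (low modes after Grimme, 1 M), above the separated molecules.

What do other levels make of the same geometries? The barrier in electronic energy above the separated molecules in the gas phase, always with the saddle point and the minima on both sides as optimised at B3LYP-D3(BJ)/def2-SVP, comes to 13.3 kcal/mol at B3LYP-D3(BJ)/def2-SVP, 12.8 kcal/mol at B3LYP-D3(BJ)/6-31G(d), 21.3 kcal/mol at ωB97X-D/def2-TZVP and 18.4 kcal/mol at ωB97M-V/def2-TZVP. Taking the shifts in turn, with B3LYP-D3(BJ)/def2-SVP as the reference, B3LYP-D3(BJ)/6-31G(d)//B3LYP-D3(BJ)/def2-SVP moves the barrier, counted from the separated molecules, by no more than 0.5 kcal/mol, in electronic energy in the gas phase: the two values count as about the same. In the second comparison, with B3LYP-D3(BJ)/def2-SVP as the reference, ωB97X-D/def2-TZVP//B3LYP-D3(BJ)/def2-SVP gives a barrier, counted from the separated molecules, that is 8.0 kcal/mol higher, in electronic energy in the gas phase.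

Where does the step lead? The path ends in the bicyclic product `CC1=C(C#N)[C@H]2C=C[C@]1(Cl)C2`. The step has a -33.7 kcal/mol reaction energy at ωB97M-V/def2-TZVP//B3LYP-D3(BJ)/def2-SVP in the gas phase, in electronic energy, between the minima at the two ends of the path. The path also shows a -28.9 kcal/mol reaction energy at B3LYP-D3(BJ)/def2-SVP in the gas phase, in electronic energy, between the minima at the two ends of the path. The calculation adds a -38.7 kcal/mol reaction energy at ωB97M-V/def2-TZVP//B3LYP-D3(BJ)/def2-SVP in the gas phase, in electronic energy, between the separate, relaxed molecules of the two sides. The blind forecast of -33.0 kcal/mol for the reaction energy in electronic energy between the separate, relaxed molecules of the two sides at ωB97M-V/def2-TZVP//B3LYP-D3(BJ)/def2-SVP in the gas phase proved 5.7 kcal/mol too high.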